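`CC(C)C[C:5]1=[CH:2][S:7][C:3](C)(C)[CH:6]=[CH:1]1`

Two methyl groups sit on C3, and C3 is bonded to S7. An isobutyl group sits on C5. C2, C1 and C6 each carry one hydrogen. The ring is six-membered. I write the step down before anything else: `CC(C)C[C:5]1=[CH:2][S:7][C:3](C)(C)[CH:6]=[CH:1]1>>CC(C)C/[C:5]([CH:2]=[S:7])=[CH:1]/[CH:6]=[C:3](C)C`.

The step drawn here, read from left to right, is a six-electron ring opening of a 2H-thiopyran, in which the bond from sulfur to the saturated ring carbon breaks, to an open-chain thiocarbonyl compound with a cis middle double bond.

Now the bookkeeping. One bond breaks: S7-C3. S7-C2 rises to a double bond. C3-C6 rises to a double bond. C1-C5 rises to a double bond. C6-C1 drops to a single bond. C5-C2 drops to a single bond. I have the bonds; next comes the energy.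

What would the structures lead one to expect? The forecaster reasoned that a carbon-sulfur double bond would be weak and a poor sink for the electrons. It thought the conjugation of the open chain would recover a little. It thought the two methyl groups on C3 would help the open form somewhat. The forecaster concluded that the opening should be uphill. For the climb, the forecaster pictured the breaking S7-C3 bond as long and polarizable. It expected conjugation to stabilize the developing thiocarbonyl group at the saddle point. It reasoned that the two methyl groups should weaken S7-C3 and that this should ease the barrier.

I fix my convention before I quote anything: unless something else is named, an energy here is an electronic energy at ωB97M-V/def2-TZVP on geometries from B3LYP-D3(BJ)/def2-SVP in the gas phase and a barrier is counted from the reactant at its lowest located minimum.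

The calculation finds a barrier that comes to 32.2 kcal/mol in electronic energy above the reactant at its lowest located minimum at ωB97M-V/def2-TZVP//B3LYP-D3(BJ)/def2-SVP in the gas phase. The blind forecast of 30.0 kcal/mol for the barrier in electronic energy above the reactant at its lowest located minimum at ωB97M-V/def2-TZVP//B3LYP-D3(BJ)/def2-SVP in the gas phase lies 2.2 kcal/mol under the calculated value.

That is the bare number. I go on through the kinds of energy. Zero-point energy comes in, and I note a barrier that comes to 30.7 kcal/mol in electronic energy with zero-point energy above the reactant at its lowest located minimum at ωB97M-V/def2-TZVP//B3LYP-D3(BJ)/def2-SVP in the gas phase.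

What is an enthalpy of activation? It is the heat that a mole of molecules takes up at constant pressure in passing from the reactant to the saddle point.

I write down a barrier that comes to 30.8 kcal/mol in enthalpy above the reactant at its lowest located minimum at ωB97M-V/def2-TZVP//B3LYP-D3(BJ)/def2-SVP in the gas phase. Next I take a barrier that comes to 30.3 kcal/mol in free energy (harmonic, 1 atm) above the reactant at its lowest located minimum at ωB97M-V/def2-TZVP//B3LYP-D3(BJ)/def2-SVP in the gas phase. The low modes get their own treatment, and that gives a barrier that comes to 30.4 kcal/mol in free energy (low modes after Grimme, 1 atm) above the reactant at its lowest located minimum at ωB97M-V/def2-TZVP//B3LYP-D3(BJ)/def2-SVP in the gas phase. The standard state is my remaining choice, and it brings a barrier that comes to 30.3 kcal/mol in free energy (harmonic, 1 M) above the reactant at its lowest located minimum at ωB97M-V/def2-TZVP//B3LYP-D3(BJ)/def2-SVP in the gas phase. Its partner entry is a barrier that comes to 30.4 kcal/mol in free energy (low modes after Grimme, 1 M) above the reactant at its lowest located minimum at ωB97M-V/def2-TZVP//B3LYP-D3(BJ)/def2-SVP in the gas phase. I also keep one shift beside these. At B3LYP-D3(BJ)/def2-SVP in the gas phase, free energy (harmonic, 1 atm) in place of electronic energy lowers the barrier, counted from the reactant at its lowest located minimum, by 1.9 kcal/mol.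

Where does my count begin? So far it begins at the lowest minimum of the reactant. The minimum at the reactant end of the path is a starting point of its own. From there I have a barrier that comes to 32.2 kcal/mol in electronic energy above the minimum at the reactant end of the path at ωB97M-V/def2-TZVP//B3LYP-D3(BJ)/def2-SVP in the gas phase.

Where does the step lead? The path ends with a reaction energy of 25.8 kcal/mol in electronic energy between the minima at the two ends of the path at ωB97M-V/def2-TZVP//B3LYP-D3(BJ)/def2-SVP in the gas phase. It also carries a reaction energy of 19.7 kcal/mol in electronic energy between the minima at the two ends of the path at B3LYP-D3(BJ)/def2-SVP in the gas phase. Then comes a reaction energy of 17.4 kcal/mol in electronic energy between the reactant and the product, each at its lowest located minimum at ωB97M-V/def2-TZVP//B3LYP-D3(BJ)/def2-SVP in the gas phase. The blind forecast of 12.0 kcal/mol for the reaction energy in electronic energy between the reactant and the product, each at its lowest located minimum at ωB97M-V/def2-TZVP//B3LYP-D3(BJ)/def2-SVP in the gas phase lies 5.4 kcal/mol under the calculated value.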